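Two bonds form in `CC(=O)/[CH:5]=[N+:2](/C)[O-:4].C[C:1]#[C:8]CC#N>>CC(=O)[C@H:5]1[N:2](C)[O:4][C:8](CC#N)=[C:1]1C`: C5-C1 joins the carbon of the nitrone to one alkyne carbon, and O4-C8 joins the nitrone oxygen to the other, while no bond breaks outright. The nitrone has C5 double-bonded to N2; C5 carries a hydrogen and an acetyl group, N2 carries a methyl group and a formal positive charge, and O4, singly bonded to N2, carries a formal negative charge. The alkyne is unsymmetrically disubstituted: a methyl group sits on C1, and a cyanomethyl group, a methylene carrying the cyano group, sits on C8. At the transition state the reacting atoms form a ring of five atoms, and the carbonyl group on C5 is s-trans, its oxygen on the side of its bond to C5 away from the double bond C5-N2. In the reaction C5-N2 drops to a single bond and the triple bond C1-C8 becomes a double bond. The product is new in its five-membered ring of one nitrogen, one oxygen and three carbons: N2 and O4 carry no formal charge, C5 is a saturated stereocentre, and C1 and C8 are the double-bonded ring carbons. 57 reactions that we have computed ourselves make up a card (the numbers of one class's reactions, counted together) of this reaction's class: each is, as drawn, a 1,3-dipolar cycloaddition of a nitrone to an alkyne; they all pair a nitrone with a disubstituted alkyne. Energies are electronic energies at ωB97M-V/def2-TZVP//B3LYP-D3(BJ)/def2-SVP in the gas phase; a barrier counts from the separated molecules. From 6.5 kcal/mol to 14.5 kcal/mol run the middle eight tenths of the card's barriers; the median of all is 12.0 kcal/mol. For a member left out, the estimate by the others' median lies 2.3 kcal/mol from its calculated barrier on the mean; it comes within two kcal/mol for 61% of the members. This reaction's own estimate, made without it, is 12.0 kcal/mol. The barrier that the calculation finds for this reaction is 10.7 kcal/mol. The range of eight in ten of the card's barriers has this one inside it. The estimate missed by 1.3 kcal/mol, too high; that is smaller than the card's mean error of 2.3 kcal/mol. At the saddle point, eight of ten of the card's reactions show C5-C1 at 2.07 Å to 2.28 Å; estimate 2.20 Å, calculation 2.23 Å; eight of ten of the card's reactions show O4-C8 at 2.02 Å to 2.32 Å; estimate 2.12 Å, calculation 2.02 Å.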